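Reading the drawing, `CCC[CH2:9][CH2:4][S@+:1](C)[CH2-:6]>>C[S:1][CH3:6].CCC[CH:9]=[CH2:4]`: S1 has a formal plus charge and three carbons on it, namely a methyl group, the C6 methylene with its formal minus charge, and C4, the end of a pentyl chain. S1 is also a stereocentre as drawn. C4 is a methylene joined to S1 and C9. C9 carries H9, a second hydrogen and a propyl chain. The step drawn here, read from left to right, is an alpha',beta elimination of a free sulfonium ylide over five centres, the ylide carbon taking the beta hydrogen, giving an alkene and a sulfide. H9 moves from carbon to carbon: H9-C6 forms and H9-C9 breaks. C4-S1 breaks as well, which separates the sulfur fragment from the chain, and C9-C4 rises to a double bond. What is new in the products: neutral S1 in dimethyl sulfide, with the former H9 on C6, now a methyl carbon; and a terminal alkene, with C4 as its methylene end and C9 bearing the propyl chain and one hydrogen. Both barriers start from the reactant at its lowest located minimum; B3LYP-D3(BJ)/def2-SVP is the level of geometries, harmonic frequencies and energies alike; the gas is ideal, 1 atm, 298.15 K; in this class one molecule passes through the saddle point. A free energy of activation holds more than the electronic barrier: the changes in zero-point energy and thermal enthalpy, and the entropy change times minus the temperature. -1.1 kcal/mol: that is the correction of this step, whose barrier is 11.7 kcal/mol in electronic energy and 10.6 kcal/mol in free energy. Among 62 steps of this class the correction runs from -2.4 kcal/mol to -1.3 kcal/mol in four cases of five, with -1.9 kcal/mol as its median; the step told here lies over that range. On a further step of the class take 1.9 kcal/mol off the electronic barrier and keep a margin of 0.6 kcal/mol: that held in at least four of five counted steps. On this step the rule predicts 9.8 kcal/mol, the calculation finds 10.6 kcal/mol, 0.8 kcal/mol away, outside the margin. This step's electronic barrier is better taken from ωB97M-V/def2-TZVP, which on the same geometries gives 20.7 kcal/mol.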